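The methyl member: `CCC(=O)[N-:4][N+:9](C)=[CH2:1].C[CH:3]=[CH2:2]>>CCC(=O)[N:4]1[N:9](C)[CH2:1][CH2:2][C@H:3]1C`. The acetoxy member: `CCC(=O)[N-:4][N+:9](C)=[CH2:1].CC(=O)O[CH:3]=[CH2:2]>>CCC(=O)[N:4]1[N:9](C)[CH2:1][CH2:2][C@H:3]1OC(C)=O`.

Read from left to right, both reactions drawn here are of one class: each is a 1,3-dipolar cycloaddition of an azomethine imine to an alkene.

Same dipole in both reactions: an azomethine imine, a three-atom chain of C1, N9 and N4. C1 is a methylene end, double-bonded to N9. N9 carries a methyl group and the formal plus charge. N4 carries the formal minus charge and a propanoyl group, attached through its carbonyl carbon. The partner in each case is a terminal alkene, with C2 as its methylene end and C3 as the substituted carbon: propene in the methyl member, vinyl acetate in the acetoxy member. In both members two bonds form, C1-C2 and N4-C3. C1-N9 drops to a single bond, and C2-C3 drops to a single bond. No bond breaks as drawn. The one group that changes sits on C3, an atom that gains a bond: a methyl group in the methyl member, an acetoxy group joined through its ester oxygen in the acetoxy member. Each product is a saturated five-membered ring of three carbons and two neighbouring nitrogens, with no formal charges. The propanoyl group stays on one ring nitrogen, the methyl group on the other. The ring carbon bonded to the acylated nitrogen holds the varied group.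

The geometries come from B3LYP-D3(BJ)/def2-SVP for both kinds of energy, the harmonic frequencies from the same level; every barrier below is computed at B3LYP-D3(BJ)/def2-SVP in the gas phase; the zero of both barriers is the separated molecules; a gap is called only where it is larger than 1.0 kcal/mol; to get the zero-point-corrected energy, the harmonic vibrations' zero-point energy is added to the electronic energy.

The methyl member's barrier stands at 7.0 kcal/mol and the acetoxy member's at 5.7 kcal/mol in electronic energy: the two lie 1.3 kcal/mol apart, and the acetoxy member has the lower barrier.

In the zero-point-corrected energy the calculation gives 8.7 kcal/mol for the methyl member and 7.4 kcal/mol for the acetoxy member, a gap of 1.3 kcal/mol with the acetoxy member as the lower.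

Between electronic energy and the zero-point-corrected energy the two barriers move by +1.7 kcal/mol (the methyl member) and +1.7 kcal/mol (the acetoxy member): taken as the acetoxy member's barrier less the methyl member's, the gap is -1.3 kcal/mol before the change and after, the same to the tenth.

With 105 pairs of 134 reactions of this class counted, a single barrier moves by a median of 1.6 kcal/mol, the gap of a pair by a median of 0.2 kcal/mol, signs left aside; eight of ten gaps stay within 0.5 kcal/mol; of the 79 pairs whose gap is called in electronic energy, the order in the zero-point-corrected energy is the same in 79, the reverse in none and too close to call in none; this pair is one of those counted.

With a further pair of the class in view, the gap in the zero-point-corrected energy is usually found within 0.5 kcal/mol of the gap in electronic energy; a barrier by itself moves by 1.6 kcal/mol in the median, at least twice as far as a gap (0.2 kcal/mol); none of these numbers says how accurate the harmonic treatment is.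

The gap of this pair moves by 0.0 kcal/mol, which lies within the 0.5 kcal/mol that covers eight cases of ten; and the order stands: the lower barrier is the acetoxy member's in electronic energy and in the zero-point-corrected energy.

How often such an estimate holds was counted on some computed cases of the class; for further cases it may hold less often.

The members are compared by their endo transition states, and the exo ones are left out. Outside that comparison, on the same geometries, the more reliable ωB97M-V/def2-TZVP gives electronic barriers of 12.6 kcal/mol for the methyl member and 14.2 kcal/mol for the acetoxy member. By those values the methyl member has the lower barrier, the reverse of the order found above. With zero-point energy, by the same corrections as above, they become 14.3 kcal/mol for the methyl member and 15.9 kcal/mol for the acetoxy member, so there the methyl member has the lower barrier, the reverse of the order found above.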